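Start with what hangs on the reacting atoms in the drawing: `CO/[C:8](=[N:4]\C)[N-:1][N+:6]#[C:2]c1ccc(C#N)cc1>>CO[c:8]1[n:4](C)[c:2](-c2ccc(C#N)cc2)[n:6][n:1]1`. The step drawn here, read from left to right, is a ring closure of an N-imidoyl nitrile imine to a 4H-1,2,4-triazole. On the left is an open chain. C2 carries a phenyl ring with a cyano group para to it, and that aryl group is its one substituent. C2 is triply bonded to N6, which bears the formal plus charge, and N6 is joined to N1, which bears the formal minus charge. N1 is joined to C8, the imidoyl carbon. C8 carries a methoxy group through its oxygen and has a double bond to N4, and N4 carries one methyl group. The molecule as a whole is neutral, with its two charges on neighbouring nitrogens. On the right is a molecule with no formal charges. It holds a five-membered ring of three nitrogens and two carbons. In ring order the atoms are C2, N4, C8, N1, N6. The new bond is C2-N4, and it closes the ring between the carbon bearing the aryl group and the nitrogen bearing the methyl group. No bond breaks in the drawing. C2-N6 drops to a double bond. C8-N4 drops to a single bond. N1-C8 rises to a double bond. N4 has three single bonds in the drawing: to its methyl group, to C8 and to C2. The ring nitrogens N1 and N6 carry no substituent. Reaction energies are differences between the reactant and the product, each at its lowest located minimum; the geometries come from B3LYP-D3(BJ)/def2-SVP and stay the same at both levels; the energies are electronic, in the gas phase. From B3LYP-D3(BJ)/def2-SVP to ωB97M-V/def2-TZVP this step's reaction energy goes from -51.6 kcal/mol to -59.6 kcal/mol: a shift of -8.0 kcal/mol. Within the class, over 65 counted steps, the same change of level shifts the reaction energy by -7.5 kcal/mol in the median, by -8.4 kcal/mol to -6.3 kcal/mol in eight of ten; this step, one of those counted, lies inside that span. For a further step in this class, the estimate of the reaction energy at ωB97M-V/def2-TZVP is the value at B3LYP-D3(BJ)/def2-SVP less 7.5 kcal/mol, with a margin of 1.2 kcal/mol, that span's farthest reach from its median; that margin is on the change of level alone. This step by the rule: -51.6 kcal/mol less 7.5 kcal/mol comes to -59.1 kcal/mol, where ωB97M-V/def2-TZVP gives -59.6 kcal/mol, 0.5 kcal/mol away, inside the margin; taken over unchanged, the value at B3LYP-D3(BJ)/def2-SVP would lie 8.0 kcal/mol from the one at ωB97M-V/def2-TZVP.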